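Picture yourself in the forecaster's seat. What could it see? Two copies of one small aldehyde, `CC=O`, drawn side by side, and the product `C[C@H:6]1[O:4][C@@H:5](C)[O:1]1`, a ring of four atoms in which carbon and oxygen alternate. It was told which bonds change, and it saw no number of the calculation. To keep the two copies apart you need names: partner A is `CC=O`, which bears O1 and C6, and partner B is `CC=O`, which bears O4 and C5. Written with its labels the step is `C[CH:6]=[O:1].C[CH:5]=[O:4]>>C[C@@H:6]1[O:1][C@H:5](C)[O:4]1`. Read it off with me. C6-O4 forms and O1-C5 forms, so each carbonyl carbon ends up holding the oxygen of the other molecule. In the drawing C6-O1 drops to a single bond, and C5-O4 drops to a single bond as well. The reacting atoms make a ring of four atoms at the transition state.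

How did the forecaster argue from there? The forecaster reasoned that two double bonds closing face to face in the ground state would be electronically disfavoured. It reasoned that the pair would have to twist and distort, and that the pi bonding would be given up before the new sigma bonds could pay it back. From this it expected a barrier above those of allowed cycloadditions. What about the two new bonds? The forecaster thought that the methyl groups on C5 and C6 would stabilise the partly positive carbonyl carbons and so polarise the process. It expected the lone pair of one oxygen to reach for the other partner's carbon while the second contact was still undeveloped, so that C6-O4 should be the shorter and O1-C5 the longer at the saddle point. And where on the path? The forecaster judged that the reaction would be close to thermoneutral, and it concluded that the transition state should lie in the middle of the path.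

Now turn to the calculation, geometry to begin with. The saddle point it locates shows lengths of 1.86 Å for C6-O4 and 1.86 Å for O1-C5 at the transition state. How do the two contacts move in the reactive mode? There the calculation finds that of the stretching of the two forming bonds in the imaginary mode, C6-O4 makes up 50%. The mode itself has a single imaginary frequency of 816i cm-1.

You will want to know how much bonding those distances carry. A word on the measure: the bond orders are of Wiberg's kind, in the IAO basis and the charges are IAO charges, at B3LYP-D3(BJ)/def2-SVP. With that measure, the bond order of C6-O4 at the transition state, 0.42, and that of O1-C5, 0.42, are about the same. The two old carbonyl bonds are there too: the calculation gives C6-O1 with a bond order of 1.33 at the transition state and C5-O4 with a bond order of 1.33. As a share of the whole journey, the two forming bonds have made 45% of their change in bond order on average. For the sequence along the path, along the path C6-O4 and O1-C5 change together.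

Only now do you need an energy, and you need the convention with it: barriers are counted from the separated molecules; unless something else is named they are given in electronic energy, in the gas phase, at ωB97M-V/def2-TZVP//B3LYP-D3(BJ)/def2-SVP. For the height of this saddle point the calculation gives a barrier of 36.3 kcal/mol in electronic energy above the separated molecules at ωB97M-V/def2-TZVP//B3LYP-D3(BJ)/def2-SVP in the gas phase. Where does such a height come from? Splitting it into the cost of bending each molecule and what passes between them, the 11.3 kcal/mol of electronic energy to distort partner A, the 11.3 kcal/mol of electronic energy to distort partner B and the electronic interaction energy of 14.9 kcal/mol between them add up to the barrier of 37.5 kcal/mol in electronic energy above the separated molecules at B3LYP-D3(BJ)/def2-SVP in the gas phase.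

That leaves the guesses, one at a time. On the height: the blind forecast of 44.0 kcal/mol for the barrier in electronic energy above the separated molecules at ωB97M-V/def2-TZVP//B3LYP-D3(BJ)/def2-SVP in the gas phase came out 7.7 kcal/mol too high. On the C6-O4 contact: the blind forecast of 1.90 Å for C6-O4 at the transition state came out 0.04 Å too long, which counts as a hit. On the O1-C5 contact: the forecast of 2.12 Å for O1-C5 came out 0.26 Å too long. On the place along the path: the blind forecast that the transition state would be central holds: this is a central transition state.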